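Every atom keeps its bonds through this step, and both ends of it carry the same connectivity. We put `c1(O)ncnc2[n:3][c:4](-[c:8]3c(Cl)ccc[cH:5]3)[c:9](-[c:1]3[c:2]([Cl:7])ccc[cH:10]3)[n:11]c12`, case A, on the board beside `[n:13]1(c([n:21][c:19]([c:15]1-[c:14]1ccc(c[cH:12]1)Cl)-[c:20]1[cH:17]cc(c[c:18]1[Cl:22])Cl)C(NC1CCCCCC1)=O)C`, case B. The step, each time, is a biaryl-type turn through the plane. We take every figure on this board from a single source. The origin of energies and geometries is OrbMol v2, which is a neural network potential. Case A hangs its chlorophenyl ring from a pyrazine ring fused to a pyrimidine ring with a hydroxy group; case B hangs a dichlorophenyl ring from an imidazole ring with a methyl group on N13 and a cycloheptyl carboxamide on the carbon between N13 and N21. These molecules differ in more than the groups beside the axis. We now look only at the atoms flanking each moving bond. Next to the axis of case A, C2 bears a chlorine, C10 bears a hydrogen, C4 bears an aryl ring and N11 is bare. Of the four atoms beside the axis of case B, C15 bears an aryl ring, N21 is bare, C18 bears a chlorine and C17 bears a hydrogen. Both axes carry the same kinds of neighbour, and the ring that differs at the moving part is the heterocycle: a pyrazine in case A, an imidazole in case B. To pass through the plane, each neighbour on the heterocycle has to meet a neighbour on the phenyl ring. In the flat form of case A C4 lines up with C10, and N11 with C2. At the top of the barrier C18 of case B faces N21 and C17 faces C15. The pairing is the same in kind, and we watch both contacts in each molecule.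

We begin with case A. In the starting form the twist about C9-C1 of case A is about 55°, at the top of the barrier 5°, in the final form about 70°. The torsion angle C4-C9-C1-C2 of case A is 174° at the top of the barrier. Where C4 of case A passes C10, C8···H10 closes to 2.17 Å at the top of the barrier. At the top of the barrier, where N11 of case A meets C2, N11···Cl7 is down to 2.80 Å. C9-C1 of case A goes from 1.49 Å in the starting form to 1.50 Å at the top of the barrier and to 1.49 Å in the final form. The ring on C8 sits beside the moving ring, and we follow it too. C4-C8 of case A turns as well on the way. The zero is the starting minimum, in gas-phase electronic energy. We now read off an 11.8 kcal/mol barrier for case A. A single starting conformer stands behind each barrier. The end minus the start of case A comes to 0.2 kcal/mol, and the two count as level.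

We go through case B in the same order. At the top of the barrier the angle between the two ring planes of case B comes to 0°; it is about 60° in the starting form and about 60° in the final form. The torsion angle C18-C20-C19-C15 of case B is 180° at the top of the barrier. At the top of the barrier, where C18 of case B meets N21, Cl22···N21 is down to 2.91 Å. Where C17 of case B passes C15, the nearest approach is H17···C14 at 2.32 Å. C20-C19 of case B is 1.47 Å in the starting form, 1.48 Å at the top of the barrier and 1.47 Å in the final form. The chlorophenyl ring on C14 holds the same spot beside the moving ring. C15-C14 of case B turns as well on the way. Here the board gives a 5.0 kcal/mol barrier for case B. End minus start of case B is 0.0 kcal/mol, too little to call one the lower. A single way over the top was computed in each molecule, and more may exist. Both energies stand on the same reference level. The potential was trained to match ωB97M-V in def2-TZVPD. Which molecule crosses the lower barrier? Case B passes over a barrier 6.8 kcal/mol lower than that of case A.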